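What does it cost to turn a chain of three nitrogens and a cyano group into one ring? Begin with what is drawn: `C[N:4]=[N+:2]=[N-:5].COC[C:9]#[N:7]>>COC[c:9]1[n:4](C)[n:2][n:5][n:7]1`. The step drawn here, read from left to right, is a 1,3-dipolar cycloaddition of an organic azide to a cyano group. Partner A is `C[N:4]=[N+:2]=[N-:5]`, which bears N2, N4 and N5, and partner B is `COC[C:9]#[N:7]`, which bears N7 and C9.

In the chain, N4 is joined to N2 and N2 to N5, with the formal plus charge on N2 and the formal minus charge on N5. The methyl group sits on N4. At the other molecule, C9 and N7 share a triple bond, and the methoxymethyl group sits on C9. Two bonds form, N4-C9 and N5-N7, and the five atoms N4, N2, N5, N7 and C9 end up in one ring. What has to be known next? Does the path pass through any intermediate? How far have the new bonds come at the saddle point? What becomes of the bonds already there? Does charge pass between the molecules? Who pays for the reshaping?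

The charges are IAO charges and the bond orders are of Wiberg's kind, in the IAO basis, at B3LYP-D3(BJ)/def2-SVP. As for the path, the path runs in one stage. The optimised saddle point has N4-C9 at 1.92 Å and N5-N7 at 2.14 Å at the transition state. Once the ring is closed, the calculation has N4-C9 measuring 1.35 Å at the product end of the path and N5-N7 measuring 1.35 Å.

Lengths alone leave open how much bonding is present. At the saddle point there is N4-C9 with a bond order of 0.41 at the transition state, along with N5-N7 with a bond order of 0.34. Across the pair, the two forming bonds have made 29% of their change in bond order on average, and the transition state is early. And the old bonds? The same structure has N4-N2 with a bond order of 1.40 at the transition state, N2-N5 with a bond order of 2.13 and C9-N7 with a bond order of 2.47.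

Which pairing of frontier orbitals is the closer one? The gap from the HOMO of partner A to the LUMO of partner B at B3LYP-D3(BJ)/def2-SVP, 7.1 eV, and the gap from the HOMO of partner B to the LUMO of partner A at B3LYP-D3(BJ)/def2-SVP, 7.3 eV, are about the same. The charges deserve a look as well. Partner A carries -0.30 e on N4 at the reactant end of the path and -0.18 e on N4 at the transition state. On partner B the calculation places -0.22 e on N7 at the reactant end of the path and -0.28 e on N7 at the transition state.

Only now comes the height of the pass. The setting, unless another is named: electronic energy, ωB97X-D/def2-SVP//B3LYP-D3(BJ)/def2-SVP, the gas phase, with a barrier measured from the separated molecules. The calculation arrives at a barrier that comes to 19.4 kcal/mol above the separated molecules, in electronic energy at ωB97X-D/def2-SVP//B3LYP-D3(BJ)/def2-SVP in the gas phase.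

What does bending each partner into shape cost, and what does their interaction return? Here, the 22.1 kcal/mol of electronic energy to distort partner A, the 10.2 kcal/mol of electronic energy to distort partner B and the electronic interaction energy of -15.9 kcal/mol between them add up to the barrier of 16.4 kcal/mol in electronic energy above the separated molecules at B3LYP-D3(BJ)/def2-SVP in the gas phase.

And where does the step end? The closed ring lies at a reaction energy that comes to -42.7 kcal/mol between the separate, relaxed molecules of the two sides, in electronic energy at ωB97X-D/def2-SVP//B3LYP-D3(BJ)/def2-SVP in the gas phase. On the same geometries the more reliable ωB97M-V/def2-TZVP gives this step a barrier of 22.6 kcal/mol and a reaction energy of -36.6 kcal/mol.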